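I read the drawing first: `COC(=O)C[C:8]#[N+:7][S-:6].c1cc([C:4]#[CH:2])co1>>COC(=O)C[c:8]1[n:7][s:6][c:4](-c2ccoc2)[cH:2]1`. The partner `COC(=O)C[C:8]#[N+:7][S-:6]` is a three-atom chain, with C8 at one end, N7 in the middle and S6 at the other end. C8 carries the methylene arm with the ester group. The alkyne `[CH:2]#[C:4]c1ccoc1` has C2 at its terminal end, and C2 carries only hydrogen. C4 carries the ring. That ring is the one change: 3-furyl here, 2-pyridyl in `COC(=O)C[C:8]#[N+:7][S-:6].c1ccc([C:4]#[CH:2])nc1>>COC(=O)C[c:8]1[n:7][s:6][c:4](-c2ccccn2)[cH:2]1`. I commit to this placement: the varied group sits directly on an atom that gains a bond. C8-C2 forms. S6-C4 forms. The ester arm and the chain stay the same in both members. The product `COC(=O)Cc1cc(-c2ccoc2)sn1` is a five-membered ring.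

What would the structures alone suggest about the barrier? The forecaster reasoned that the occupied orbital of the chain would meet the empty orbital of the alkyne, and that lowering this empty orbital should lower the barrier. It reasoned that the 2-pyridyl ring would pull electron density out of the triple bond and lower that orbital. It thought that the 3-furyl ring would donate through its oxygen lone pair and raise the frontier orbitals. The forecaster expected the 2-pyridyl member to have the lower barrier. It also guessed a definite electronic margin between the two.

What follows is electronic energy at ωB97M-V/def2-TZVP on geometries from B3LYP-D3(BJ)/def2-SVP in the gas phase wherever nothing else is named, with each barrier counted from the separated molecules. On the order of the two members, the blind forecast that the 2-pyridyl member would have the lower barrier holds: the barrier in electronic energy above the separated molecules at ωB97M-V/def2-TZVP//B3LYP-D3(BJ)/def2-SVP in the gas phase for the 2-pyridyl member, 9.2 kcal/mol, is lower than that for the 3-furyl member, 10.6 kcal/mol. The blind forecast of 1.8 kcal/mol for the gap by which the 2-pyridyl member would lie below the other, both barriers taken in electronic energy above the separated molecules at ωB97M-V/def2-TZVP//B3LYP-D3(BJ)/def2-SVP in the gas phase, came out 0.4 kcal/mol too large, which counts as a hit. Set side by side, the barrier in electronic energy above the separated molecules at ωB97M-V/def2-TZVP//B3LYP-D3(BJ)/def2-SVP in the gas phase of the 3-furyl member lies 1.4 kcal/mol above that of the 2-pyridyl member.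

Now I go to the transition states. Bond orders are Wiberg bond orders in the IAO basis, at B3LYP-D3(BJ)/def2-SVP. The ring sits on C4. The bond I ask about next is S6-C4, and then C8-C2. The two members are about the same in the mean share of their change in bond order that the two forming bonds have made, the share of its change in bond order that C8-C2 has made and the share of its change in bond order that S6-C4 has made, all at the transition state. Where on the path do the two saddle points stand? The transition state is early in both members. I compare the two new bonds inside one member. At the transition state of the 2-pyridyl member, S6-C4 and C8-C2 are about equally far along. How evenly do the two bonds change in each member? The synchronicity at the transition state of the 2-pyridyl member, 0.94, is larger than that at the transition state of the 3-furyl member, 0.88.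

Where does the step end? The reaction energy in electronic energy between the separate, relaxed molecules of the two sides at ωB97M-V/def2-TZVP//B3LYP-D3(BJ)/def2-SVP in the gas phase for the 3-furyl member, -88.9 kcal/mol, is higher than that for the 2-pyridyl member, -92.9 kcal/mol.

I take one last look at the two barriers. The barrier in electronic energy above the separated molecules at B3LYP-D3(BJ)/def2-SVP in the gas phase for the 2-pyridyl member, 3.2 kcal/mol, is lower than that for the 3-furyl member, 5.2 kcal/mol.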